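Which bonds have to be made and which broken in `C[CH2:8][CH2:9][N:4]1C[CH2:1]1>>C1[N+:4]([CH2-:9])=[CH:1]1.C[CH3:8]`? C8-H1 has to form, and C8-C9 and C1-H1 have to break. Steps of two public data sets, computed anew, with the same pattern of forming, breaking and order-changing bonds between the same elements make up its class.

Start with the reactant, `C[CH2:8][CH2:9][N:4]1C[CH2:1]1`. What is it? An aziridine: a saturated ring of three atoms, one nitrogen and two carbons, with a propyl group on the nitrogen. Walk along that chain from its free end and you meet a methyl group, then C8, then C9, then the ring nitrogen N4. C8 and C9 are both methylene carbons. C8 carries the methyl group and is bonded to C9, and C9 is bonded to N4. N4 is neutral, with three single bonds: one to C9 and two into the ring. C1 is a ring carbon next to N4, a methylene carbon whose two hydrogens include H1. The other ring carbon is also a methylene; it has no label, and none of the changing bonds touches it.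

Where does H1 end up? On C8. C1-H1 breaks and C8-H1 forms in the same step, and C8-C9 breaks, which parts the propyl chain. What leaves? C8, its methyl group and H1 make up ethane, `CC`. And what remains? You are left with `C1[N+:4]([CH2-:9])=[CH:1]1`. Its ring is still three atoms, but the ring nitrogen and the carbon that gave up H1 now share a double bond. N4 bears a formal positive charge, C1 carries one hydrogen, and C9, a methylene end on N4, bears a formal negative charge. C9-N4 is drawn as a single bond on both sides.

Electronic energies in the gas phase, barriers from the minimum at the reactant end of the path; both levels on geometries from B3LYP-D3(BJ)/def2-SVP. From B3LYP/def2-SVP to B3LYP-D3(BJ)/def2-SVP this step's barrier goes from 87.5 kcal/mol to 87.8 kcal/mol: by +0.3 kcal/mol. The class's own record, 79 steps computed alike: a median move of -0.2 kcal/mol, eight of ten from -0.6 kcal/mol to +0.7 kcal/mol: this step lies inside that span. A small median move, -0.2 kcal/mol: what counts on a next step of this class computed alike is the allowance, 0.9 kcal/mol around the barrier at B3LYP/def2-SVP with the median added: it held in eight of ten or more of these steps. This step's own sum, 87.3 kcal/mol, misses its barrier at B3LYP-D3(BJ)/def2-SVP by 0.5 kcal/mol: within the allowance; taken as it is, the barrier at B3LYP/def2-SVP misses that at B3LYP-D3(BJ)/def2-SVP by 0.3 kcal/mol; this step is itself among the 79 steps counted. B3LYP-D3(BJ)/def2-SVP puts this step's barrier too low: on the same geometries ωB97M-V/def2-TZVP gives 96.7 kcal/mol.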